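I start with the drawing: `[CH2:1]=[NH+:2][CH2-:4].C[C:8](C1CCCC1)=[CH2:3]>>C[C@@:8]1(C2CCCC2)[CH2:4][NH:2][CH2:1][CH2:3]1`. First, the forecaster reasoned that C1 and C4 would behave alike electronically, with no substituent on either end. The step drawn here, read from left to right, is a 1,3-dipolar cycloaddition of an azomethine ylide to an alkene. Partner A is `[CH2:1]=[NH+:2][CH2-:4]`, which bears C1, N2 and C4, and partner B is `[CH2:3]=[C:8](C)C1CCCC1`, which bears C3 and C8. Two new bonds must form, C1-C3 and C4-C8, and they close a five-membered ring.

The forecaster reasoned that the alkene end would decide how even the two new bonds were. It pictured the bare methylene C3 as easy to reach. It pictured C8 with its methyl and cyclopentyl groups as hard to reach. It expected C1-C3 to be the shorter and more advanced bond and C4-C8 to be noticeably longer.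

The forecaster thought that a dipole this reactive should add to a simple alkene with ease. It reasoned that the alkyl groups on C8 should add electron density to the alkene and that this would do an electron-rich dipole no good. It expected those groups to add a cost of their own. The forecaster concluded that the barrier should lie above that of the unsubstituted case. It reasoned that two strong new sigma bonds would make the step strongly exothermic. It expected an early transition state because of that, with both forming bonds still long.

That is the forecast, and I commit to checking it item by item. Before any energy I fix the ground rules: unless the sentence names something else, read every energy as electronic energy at ωB97M-V/def2-TZVP on geometries from B3LYP-D3(BJ)/def2-SVP in the gas phase and every barrier as measured from the separated molecules. How high is the climb from the two molecules to the saddle point? Keeping the structures of the saddle point and of the minima on both sides as B3LYP-D3(BJ)/def2-SVP gave them, the barrier in electronic energy above the separated molecules in the gas phase is 3.3 kcal/mol at B3LYP-D3(BJ)/def2-TZVP, 3.1 kcal/mol at ωB97X-D/6-311+G(d,p), 2.1 kcal/mol at ωB97X-D/def2-SVP and 3.0 kcal/mol at ωB97M-V/def2-TZVP. The blind forecast of 11.0 kcal/mol for the barrier in electronic energy above the separated molecules at ωB97M-V/def2-TZVP//B3LYP-D3(BJ)/def2-SVP in the gas phase lies 8.0 kcal/mol over the calculated value. Then I look at the whole step, where I find a reaction energy of -71.2 kcal/mol at ωB97M-V/def2-TZVP//B3LYP-D3(BJ)/def2-SVP in the gas phase, in electronic energy, between the separate, relaxed molecules of the two sides.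

Now the cost of bending the partners. The electronic distortion energy of partner A at B3LYP-D3(BJ)/def2-SVP in the gas phase, 6.1 kcal/mol, and that of partner B, 6.5 kcal/mol, are about the same. I set beside that an electronic interaction energy of -11.9 kcal/mol between the two distorted partners at the transition state at B3LYP-D3(BJ)/def2-SVP in the gas phase. Which pair of frontier orbitals lies closest? The gap from the HOMO of partner A to the LUMO of partner B at B3LYP-D3(BJ)/def2-SVP, 4.9 eV, is smaller than the gap from the HOMO of partner B to the LUMO of partner A at B3LYP-D3(BJ)/def2-SVP, 6.7 eV. I follow the electrons next. I need one convention here: charges are IAO charges and bond orders are Wiberg bond orders in the IAO basis, at B3LYP-D3(BJ)/def2-SVP. Partner A has given up 0.11 e of charge at the transition state, and partner B has taken up 0.11 e of charge at the transition state.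

Now the geometry of the saddle point. It has a single imaginary frequency of 298i cm-1. I take the forming bonds one at a time. The optimised structure has C1-C3 at 2.50 Å at the transition state. The forecast of 2.20 Å for C1-C3 is 0.30 Å shorter than the calculated value. I turn to the other new bond and find C4-C8 at 2.47 Å. The forecast of 2.45 Å for C4-C8 is 0.02 Å shorter than the calculated value and counts as a hit. For scale I also note C1-C3 at 1.55 Å at the product end of the path and C4-C8 at 1.56 Å.

How far have the bonds come at the saddle point? The new bonds carry a bond order of 0.25 for C1-C3 at the transition state and a bond order of 0.24 for C4-C8. The bonds of the dipole and the alkene stand at a bond order of 1.35 for C1-N2, a bond order of 1.65 for C3-C8 and a bond order of 1.33 for N2-C4. I check the motion across the saddle: C1-C3 makes up 49% of the stretching of the two forming bonds in the imaginary mode, and C4-C8 makes up 51% of the stretching of the two forming bonds in the imaginary mode. The path has a single stage, and along the path C1-C3 and C4-C8 change together.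

The last question is the position of the saddle point on the path. C1-C3 has covered 24% of the way to its product bond order at the transition state, and C4-C8 has covered 23% of the way to its product bond order. On average the two forming bonds stand at 24% of their change in bond order. At the transition state, C1-C3 and C4-C8 are about equally far along, with a synchronicity of 0.99 at the transition state. The blind forecast that the transition state would be early holds: the transition state is early.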